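`C[NH:6][O:5][C:2](N)=O`

N6-C2 forms and C2-O5 breaks in the reaction `C[NH:6][O:5][C:2](N)=O>>C[N@@H+:6]([O-:5])[C:2](N)=O`. The class of this step gathers steps that start from one molecule, drawn from two public data sets and recomputed at one level, in each of which, as here, a carbon-nitrogen bond forms and a carbon-oxygen bond breaks. Membership goes by the changing bonds and by which of them share an atom, not by what else the molecule bears; the largest member has 10 non-hydrogen atoms.

The reactant is a single uncharged molecule with a short chain of three reacting atoms, N6, O5 and C2. N6 carries a methyl group and one hydrogen, and its third bond goes to O5. O5 has two bonds, one to N6 and one to C2. C2 is the carbon of a carbonyl group and also carries an amino group, which places three heteroatoms on it: O5, the carbonyl oxygen and the amino nitrogen. N6 and C2 share O5 as a neighbour and have no bond between them in the reactant.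

Both changes take place within the one molecule. The new bond joins the carbonyl carbon to N6, which now bears four bonds, to the methyl carbon, the hydrogen, O5 and C2, and a formal positive charge. These four different partners make N6 a stereocentre, drawn with a defined configuration. O5 now bears a single bond, to N6, and a formal negative charge. The two formal charges stand on adjacent atoms, and the product as a whole is uncharged.

In this class one molecule passes through the saddle point; level, geometries and harmonic frequencies: B3LYP-D3(BJ)/def2-SVP; an ideal gas, 298.15 K, 1 atm; barriers count from the minimum at the reactant end of the path. The Gibbs free energy of activation is the electronic barrier plus the changes in zero-point energy and thermal enthalpy, plus the entropy term, which is minus the temperature times the change in entropy. This step's barrier goes from 43.0 kcal/mol in electronic energy to 43.8 kcal/mol in free energy: by +0.8 kcal/mol. +2.0 kcal/mol is the entropy term by itself: translation and nearly all rotation of the single molecule carry through to the saddle point unchanged. -1.6 kcal/mol is the median correction over 111 of the class's steps, and -2.4 kcal/mol to -0.5 kcal/mol holds four in five of them; the step told here lies over that range. To estimate a further step of this class, take 1.6 kcal/mol off its electronic barrier and expect to be within 1.1 kcal/mol, as for at least four in five counted steps. What the median correction gives here, 41.4 kcal/mol, misses the computed 43.8 kcal/mol by 2.4 kcal/mol: outside the margin.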